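`C[CH:8](C)[NH:6][CH2:1][C:4](N)=O`

Two methyl groups and the hydrogen H8 sit on C8, and the amide carbon C4, with its carbonyl oxygen and amino group, sits next to the methylene carbon C1: `C[CH:8](C)[NH:6][CH2:1][C:4](N)=O>>C[C-:8](C)[NH+:6]=[CH2:1].N[CH:4]=O`.

In this step, as in every member of its class, a carbon-hydrogen bond forms, a carbon-carbon bond breaks, a carbon-hydrogen bond breaks and a carbon-nitrogen single bond becomes a double bond; the members are steps that start from one molecule, all from two public data sets and recomputed here. Membership goes by the changing bonds and by which of them share an atom, not by what else the molecule bears; the largest member has 9 non-hydrogen atoms.

The starting molecule is a single open chain. N6 is a secondary amine nitrogen that bears one hydrogen, with the isopropyl carbon C8 on one side and the methylene carbon C1 on the other. C1 is bonded directly to the amide carbon C4. N6 stands between the two carbons that each lose a bond, C8 and C1.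

In the step, H8 moves from C8 to C4: C8-H8 breaks and C4-H8 forms. In the same step C1-C4 breaks, and the chain comes apart into two molecules. One is formamide, where C4 now bears the former H8 in the place that C1 held. The other is a neutral molecule drawn with two formal charges: N6 carries the plus charge and a double bond to C1, and C8 carries the minus charge, with its two methyl groups as its only carbon neighbours besides N6.

In this class one molecule passes through the saddle point; level, geometries and harmonic frequencies: B3LYP-D3(BJ)/def2-SVP, gas phase; both barriers count from the minimum at the reactant end of the path. To the electronic barrier is added the change in zero-point energy, the energy that a molecule's vibrations keep even at absolute zero. This step's barrier is 64.1 kcal/mol in electronic energy and 60.2 kcal/mol with zero-point energy: a correction of -3.9 kcal/mol. Among 38 steps of this class the correction runs from -6.3 kcal/mol to -3.9 kcal/mol in four cases of five, with -5.7 kcal/mol as its median; the step told here lies at the upper end of that range. With only the electronic barrier of a further step in hand: take off 5.7 kcal/mol, keep 1.8 kcal/mol as margin; at least four of five counted steps lay inside. The rule's answer for this step is 58.4 kcal/mol, the calculated barrier 60.2 kcal/mol; they part by 1.8 kcal/mol: inside the margin.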